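What does it cost to close the ring in this step? The reaction as drawn: `CC(C)CCc1[nH]c(=O)c(-c2ccccc2)c(OC[CH:7]=[CH2:4])[c:6]1>>CC(C)CCc1[nH]c(=O)c(-c2ccccc2)c2[c:6]1[C@H:7]([CH2:4])CO2`. The drawing shows an attack of an aryl radical on an allyl group that makes a five-membered ring.

Take the left-hand structure. Its six-membered ring carries a nitrogen with a hydrogen on it, a carbonyl group, a phenyl group, a branched alkyl chain and the oxygen of the allyl group. C6 is the ring carbon with the unpaired electron, and it stands between the carbon that bears the chain and the carbon that bears that oxygen. C7 is the inner alkene carbon of the allyl group, and C4 is its terminal methylene. One bond has to form, C7-C6, and the drawn structures show no bond that breaks. C4-C7 drops to a single bond. On the right, C4 is a methylene carbon with the unpaired electron, outside the new ring. That new ring holds five atoms, one of them oxygen.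

In the reactant the calculation shows C4-C7 at 1.32 Å at the path's reactant end. How close are C6 and C7 at the transition state, and has C4-C7 stretched there? The saddle point shows C7-C6 at 2.34 Å at the transition state and C4-C7 at 1.34 Å at the transition state. The optimised product has C7-C6 measuring 1.51 Å at the product end and C4-C7 at 1.49 Å at the product end.

How high is the barrier, and where does the product lie? For the energies, counting starts at the starting minimum, in gas-phase free energy (298 K and 1 atm, low modes after Grimme). The source of geometries and energies is a neural network potential, OrbMol v2. Closing the ring costs a 4.1 kcal/mol barrier. The step comes with a -35.9 kcal/mol reaction energy, between the two end minima. One starting conformer lies behind the barrier. The potential was trained to match ωB97M-V/def2-TZVPD.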